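The forecaster saw the drawn structures, the bonds that change, and the statement that the reacting atoms pass through a chair. It saw no energy, no length and no bond order of the calculation. The reactant is `Fc1ccccc1/[CH:2]=[CH:1]/[CH2:9][O:4][CH:3]=[CH2:7]`, and the product is `Fc1ccccc1[C@@H:2]([CH2:7][CH:3]=[O:4])[CH:1]=[CH2:9]`.

What do the drawings alone say? An oxygen atom, O4, links a vinyl group, C3 and C7, to an allyl chain, C9, C1 and C2. C2 carries the fluorophenyl ring. In the product C7 is joined to C2, and O4 is no longer joined to C9. C7-C2 forms and O4-C9 breaks. C3-O4 rises to a double bond, the carbonyl group of an aldehyde, and C9-C1 rises to a double bond as well. C7-C3 drops to a single bond, and C1-C2 drops to a single bond. The six atoms C7, C3, O4, C9, C1 and C2 make up the ring in which all of this happens.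

How high would the barrier be? The forecaster reasoned that the aryl group on C2 would cost something at the forming bond. It thought that giving up the conjugation between the ring and the C1-C2 double bond would add to the cost. The forecaster expected the barrier to lie somewhat above that of an unsubstituted parent.

How long would the two bonds be at the saddle point? The forecaster argued that the oxygen atom would take on carbonyl character readily, so that the carbon-oxygen bond should already be clearly stretched. It thought that the new bond between two unsaturated carbon atoms would still be long.

Where on the path would the saddle point sit? The forecaster reasoned that the strong carbonyl group of the product should pull the saddle point toward the reactant side on the bond-forming coordinate. It judged that the elongated breaking bond would weigh against this, and it concluded that the transition state would be central.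

Now the geometry of the optimised saddle point, beginning with the new carbon-carbon bond. The optimised structure has a C7-C2 distance of 2.39 Å at the transition state, on the way to a C7-C2 distance of 1.55 Å at the product end of the path. For this bond, the blind forecast of 2.25 Å for C7-C2 at the transition state came out 0.14 Å too short, which counts as a hit.

The ether bond comes next. It starts from an O4-C9 distance of 1.42 Å at the reactant end of the path, and the saddle point shows an O4-C9 distance of 1.99 Å at the transition state. The forecast of 1.95 Å for O4-C9 came out 0.04 Å too short, which counts as a hit.

How high is the climb? A convention is needed for that: energies are given in electronic energy at ωB97M-V/def2-TZVP//B3LYP-D3(BJ)/def2-SVP in the gas phase, unless something else is named, and a barrier is counted from the reactant at its lowest located minimum. The chair path comes out with a 33.2 kcal/mol barrier in electronic energy above the reactant at its lowest located minimum at ωB97M-V/def2-TZVP//B3LYP-D3(BJ)/def2-SVP in the gas phase. On the height of the step, the blind forecast of 30.0 kcal/mol for the barrier in electronic energy above the reactant at its lowest located minimum at ωB97M-V/def2-TZVP//B3LYP-D3(BJ)/def2-SVP in the gas phase came out 3.2 kcal/mol too low. The other side of the step lies at a reaction energy in electronic energy between the separate, relaxed molecules of the two sides at ωB97M-V/def2-TZVP//B3LYP-D3(BJ)/def2-SVP in the gas phase that comes to -14.6 kcal/mol.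

How far have the two bonds come at the top? A word on the measure: bond orders are Wiberg bond orders in the IAO basis and charges are IAO charges, at B3LYP-D3(BJ)/def2-SVP. The saddle point carries a bond order of 0.29 for C7-C2 at the transition state and a bond order of 0.38 for O4-C9. In terms of progress, C7-C2 stands at 30% of its change in bond order, and O4-C9 stands at 60% of its change in bond order. As for the sequence, along the path O4-C9 changes before C7-C2, and the path runs in one stage.

What of the four bonds that only change their order? The calculation finds a bond order of 1.42 for C3-O4 at the transition state and a bond order of 1.45 for C9-C1. Beside them stand a bond order of 1.50 for C7-C3 and a bond order of 1.45 for C1-C2.

Where, then, does the saddle point stand between the two ends? On average the two forming and breaking bonds stand at 45% of their change in bond order. Regarding its place on the path, the blind forecast that the transition state would be central holds: the transition state is central.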